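Can you walk me along the path of this reaction, from the two molecules to the ring?

Gladly. We begin at the reactant end of the path, with the two molecules as drawn and the whole change written out: `CC(=O)[N-:6][N+:3](C)=[CH2:1].C[C:9]#[C:2]CC#N>>CC(=O)[N:6]1[N:3](C)[CH2:1][C:9](C)=[C:2]1CC#N`. On the left stands `[CH2:1]=[N+:3](C)[N-:6]C(C)=O`. In it, N3 carries a methyl group and a formal positive charge and is doubly bonded to the methylene carbon C1. Next to it, N6 carries a formal negative charge and an acetyl group. Beside this molecule stands `C[C:9]#[C:2]CC#N`, with a triple bond between C9 and C2. C9 carries a methyl group, and C2 carries a methylene group that bears the cyano group.

The step drawn here, read from left to right, is a 1,3-dipolar cycloaddition of an azomethine imine to an alkyne.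

Now read the right-hand side of the drawing, atom by atom. The product `CC(=O)[N:6]1[C:2](CC#N)=[C:9](C)[CH2:1][N:3]1C` holds a five-membered ring. Three of its atoms, C1, N3 and N6, come from the left-hand molecule, and they are joined in that order on both sides of the arrow. The other two, C9 and C2, come from the alkyne. Two bonds form, C1-C9 and N6-C2. C1-N3 drops to a single bond. C9-C2 is drawn triple on the left and double on the right. C1 ends as a methylene group between N3 and C9. C2 ends bonded to N6, to C9 and to the methylene group of its side chain. The formal charges on N3 and N6 are gone from the drawing on the right, and the cyano group is drawn alike on both sides.

That is all the structures can tell us, and from here we need the calculation. Bond orders are Wiberg bond orders in the IAO basis. Unless something else is named, barriers are counted from the complex of the two partners and given in electronic energy, in the gas phase, at B3LYP-D3(BJ)/def2-SVP.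

Look at the atom pairs C1 and C9, and N6 and C2. At 24% of the stretch of the path in which the bonds change, the electronic energy at B3LYP-D3(BJ)/def2-SVP in the gas phase is 19.3 kcal/mol above the complex of the two partners, with C1-C9 at 2.24 Å (bond order 0.27), N6-C2 at 2.43 Å (0.17).

Where does the transition state lie? The transition state is reached at 29% of the stretch of the path in which the bonds change.

And how high is it? The calculation gives a barrier of 19.6 kcal/mol above the complex of the two partners, in electronic energy at B3LYP-D3(BJ)/def2-SVP in the gas phase. Beside it stands a barrier of 21.8 kcal/mol above the complex of the two partners, in electronic energy at ωB97M-V/def2-TZVP//B3LYP-D3(BJ)/def2-SVP in the gas phase.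

How far have the bond changes come at that transition state? Judged by how far the bond changes have come at the transition state, 28% on average (under 40% early, over 60% late), the transition state is early; the per cent of the stretch says where it lies on the way, which is another measure. The path runs in one stage.

Turn once again to C1-C9 and N6-C2, the two bonds of the new ring. At 99% of the stretch of the path in which the bonds change, the electronic energy at B3LYP-D3(BJ)/def2-SVP in the gas phase is 33.9 kcal/mol below the complex of the two partners, with C1-C9 at 1.52 Å (bond order 0.99), N6-C2 at 1.47 Å (0.96).

The point at 99% of that stretch is not the path's end: its energy stands 12.1 kcal/mol above the minimum at the product end of the path. The computed step has a -46.0 kcal/mol reaction energy between the minima at the two ends of the path, in electronic energy at B3LYP-D3(BJ)/def2-SVP in the gas phase.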